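Start with the groups on the reacting atoms in `C[C:2]([CH:7]=[CH2:5])=[CH2:4].c1coc(C[CH:1]=[O:9])c1>>C[C:2]1=[CH:7][CH2:5][O:9][C@@H:1](Cc2ccco2)[CH2:4]1`. On the left, a methyl group sits on C2, next to the methylene end C4, while C7 carries only a hydrogen and links C2 to the other methylene end, C5. On the right, the aldehyde carbon C1 holds O9, and a methylene group joins C1 to a furan ring.

What must change? C4-C1 forms and C5-O9 forms, so a ring of six atoms closes with O9 in it. C2-C7 rises to a double bond, while C4-C2, C7-C5 and C1-O9 each drop to a single bond.

As drawn, from left to right, this step is a hetero-Diels-Alder reaction of a diene with a heterodienophile.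

What would you predict from the drawing alone? The forecaster judged that the aldehyde was a poor dienophile for want of electron-withdrawing groups. It expected the single methyl group to activate the diene only mildly. The barrier should therefore lie above that of an all-carbon analogue with an activated alkene. The forecaster expected the reaction to run downhill, but it reasoned that giving up the strong carbonyl pi bond would leave less to gain than in the all-carbon analogue.

Now to the calculation. For what follows, the level is ωB97M-V/def2-TZVP//B3LYP-D3(BJ)/def2-SVP in the gas phase, the energies are given in electronic energy and a barrier is counted from the separated molecules, unless something else is named. The transition state computed for this step is the exo one; the endo one lies lower in energy. The saddle point stands at a 23.9 kcal/mol barrier above the separated molecules, in electronic energy at ωB97M-V/def2-TZVP//B3LYP-D3(BJ)/def2-SVP in the gas phase. The blind forecast of 31.0 kcal/mol for the barrier in electronic energy above the separated molecules at ωB97M-V/def2-TZVP//B3LYP-D3(BJ)/def2-SVP in the gas phase lies 7.1 kcal/mol over the calculated value.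

What comes on top of the bare electronic energy? The first correction brings you to a 25.7 kcal/mol barrier above the separated molecules, in electronic energy with zero-point energy at ωB97M-V/def2-TZVP//B3LYP-D3(BJ)/def2-SVP in the gas phase. The enthalpy of activation is the heat taken up at constant pressure in carrying the starting molecules to the saddle point. Here you get a 24.9 kcal/mol barrier above the separated molecules, in enthalpy at ωB97M-V/def2-TZVP//B3LYP-D3(BJ)/def2-SVP in the gas phase. Turn to free energy and the calculation gives a 38.5 kcal/mol barrier above the separated molecules, in free energy (harmonic, 1 atm) at ωB97M-V/def2-TZVP//B3LYP-D3(BJ)/def2-SVP in the gas phase. Treat the low modes differently and you reach a 39.4 kcal/mol barrier above the separated molecules, in free energy (low modes after Grimme, 1 atm) at ωB97M-V/def2-TZVP//B3LYP-D3(BJ)/def2-SVP in the gas phase. Change the standard state and you find a 36.6 kcal/mol barrier above the separated molecules, in free energy (harmonic, 1 M) at ωB97M-V/def2-TZVP//B3LYP-D3(BJ)/def2-SVP in the gas phase. With both changes, the saddle point stands at a 37.5 kcal/mol barrier above the separated molecules, in free energy (low modes after Grimme, 1 M) at ωB97M-V/def2-TZVP//B3LYP-D3(BJ)/def2-SVP in the gas phase.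

Where does the count start? So far you have counted from the separated molecules. Start from the complex instead and you find a 27.4 kcal/mol barrier above the complex of the two partners, in electronic energy at ωB97M-V/def2-TZVP//B3LYP-D3(BJ)/def2-SVP in the gas phase. In free energy, that zero yields a 30.8 kcal/mol barrier above the complex of the two partners, in free energy (harmonic, 1 atm) at ωB97M-V/def2-TZVP//B3LYP-D3(BJ)/def2-SVP in the gas phase.

And where does the step lead? The calculation finds a -30.1 kcal/mol reaction energy between the separate, relaxed molecules of the two sides, in electronic energy at ωB97M-V/def2-TZVP//B3LYP-D3(BJ)/def2-SVP in the gas phase. The blind forecast of -17.0 kcal/mol for the reaction energy in electronic energy between the separate, relaxed molecules of the two sides at ωB97M-V/def2-TZVP//B3LYP-D3(BJ)/def2-SVP in the gas phase lies 13.1 kcal/mol over the calculated value. The path shows a -25.7 kcal/mol reaction energy between the minima at the two ends of the path, in electronic energy at ωB97M-V/def2-TZVP//B3LYP-D3(BJ)/def2-SVP in the gas phase.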